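Which bonds have to be made and which change their order in the step `C1CC12[CH:9]=[CH:4][CH:2]=[CH:8]2.C[C:5](c1ccco1)=[S:3]>>C[C@:5]1(c2ccco2)[C@@H:9]2C3(CC3)[C@@H:8]([CH:2]=[CH:4]2)[S:3]1`, and what sits at the reacting atoms? As drawn, from left to right, this step is a hetero-Diels-Alder reaction of a diene with a thiocarbonyl compound.

C9-C5 and C8-S3 have to be made, as two new single bonds, and no bond breaks. The double bonds C5-S3, C9-C4 and C2-C8 each drop to a single bond, and C4-C2, single in the diene, rises to a double bond. The diene `[CH:4]1=[CH:9]C2([CH:8]=[CH:2]1)CC2` is a five-membered carbon ring. Its end atoms C8 and C9 each carry one hydrogen, and both are bonded to the fifth ring atom, a spiro carbon shared with a cyclopropane ring. In the thiocarbonyl compound `C[C:5](=[S:3])c1ccco1`, C5 carries the sulfur atom S3, a methyl group and a furan ring, attached through the ring carbon next to the furan oxygen. The product is bicyclic: a new six-membered ring holds S3, C5, C9, C4, C2 and C8, and the spiro carbon bridges C8 and C9. C5 now bears S3, C9, the methyl group and the furan ring, while S3 links C5 to C8.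

Geometries from B3LYP-D3(BJ)/def2-SVP; on them electronic energies in the gas phase, barriers from the separated molecules. This step's barrier reads 11.5 kcal/mol at M06-2X/def2-TZVP and 11.0 kcal/mol at ωB97M-V/def2-TZVP, a move by -0.5 kcal/mol. In its class 148 steps are computed alike, median move +0.6 kcal/mol; eight of ten moves range from -0.5 kcal/mol to +1.2 kcal/mol: this step lies at the lower edge of that span. The class moves by +0.6 kcal/mol in the median, by less than its allowance; on a single step the median may help or not; for a next step of this class computed alike, add the class's median to its barrier at M06-2X/def2-TZVP and allow 1.1 kcal/mol either way for the barrier at ωB97M-V/def2-TZVP: in eight of ten cases or more a counted step stayed within the allowance. If nothing is added, this step's barrier at M06-2X/def2-TZVP is 0.5 kcal/mol off the one at ωB97M-V/def2-TZVP; the sum comes to 12.1 kcal/mol with the median, 1.1 kcal/mol away: within the allowance; here the barrier at M06-2X/def2-TZVP taken as it is lies nearer than the sum. This step belongs to the 148 steps counted.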